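What comes to mind on seeing nothing but `c1ccccc1[C@H]([C@@H:5]1O[C@H]2[C@@H]([C@H:6]1[O:3][C:4](=[O:9])C)OC(=O)C2)OC(/C=C/c1ccc(cc1)F)=O>>[OH:9][C:4](C)=[O:3].c1cc(/C=C/C(=O)O[C@@H]([C:5]2O[C@@H]3CC(O[C@@H]3[CH:6]=2)=O)c2ccccc2)ccc1F`? The forecaster pictured one thermal elimination. It thought that O9 would reach back through a cyclic array and take H5 from C5 while O3-C6 would break. In kind, the step is a loss of acetic acid from an acetate. The forecaster inferred a cis arrangement of the acetate on C6 and H5 on C5, and it expected little distortion to be needed.

What would decide the height of the barrier? The forecaster reasoned that C6 would carry some cationic character at the transition state. It expected the lactone oxygen on the neighbouring ring-fusion carbon to disfavour that charge by withdrawing electron density from C6. It argued that the ring oxygen on C5 should pull the other way, with its lone pair stabilising the developing enol ether. The forecaster judged that these effects would offset each other, and it guessed one value for the barrier. It expected the entropy of a cyclic transition state to change that value little, though it mistakenly spoke of a gain where such ordering usually costs entropy.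

And the hydrogen in transfer? The forecaster expected a fairly basic acetate-like oxygen in a polar transition state. It reasoned that the proton should then stand slightly past the midpoint towards O9. It guessed one length for C5-H5 and one for O9-H5.

What can test these claims? Each one needs a calculated value beside it. Behind both geometries and energies stands OrbMol v2 (a neural network potential). The potential was trained to match ωB97M-V/def2-TZVPD. The electronic energies were corrected by a small network trained on similar steps at the potential's target DFT level. The zero is the minimum on the reactant side, in gas-phase free energy (298 K and 1 atm, low modes after Grimme).

What is the barrier? The calculation arrives at a 49.0 kcal/mol barrier. The blind guess of 44.0 kcal/mol for the barrier lies 5.0 kcal/mol under the calculated value. The barrier is that of a single starting conformer.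

And where do the products stand? Next comes an energy change of 4.8 kcal/mol from one end of the path to the other, the products lying together as one complex.

The bonds are the harder question. How far has O3-C6 opened? The optimised structures give O3-C6 measuring 1.44 Å at the reactant end and O3-C6 measuring 1.97 Å at the transition state. GFN2-xTB provided the Wiberg bond orders. On that scale the saddle point has a bond order of 0.30 for O3-C6 in the transition structure.

What of the two carbon-oxygen bonds at the acetate carbon? That carbon carries a bond order of 1.40 for C4-O9 and a bond order of 1.49 for C4-O3. Does the ring show its new double bond? The computed structure has a bond order of 1.37 for C6-C5.

That leaves the hydrogen, and two bonds have to be asked about. What remains of C5-H5? Its computed value is a bond order of 0.38 for C5-H5. The distances to set beside it are C5-H5 measuring 1.09 Å at the reactant end of the path and C5-H5 measuring 1.36 Å at the saddle point. The forecast of 1.32 Å for C5-H5 is 0.04 Å shorter than the calculated value.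

And what has grown on the oxygen side? Here the calculation gives a bond order of 0.43 for O9-H5. The distances on this side are O9-H5 measuring 0.98 Å at the path's end and O9-H5 measuring 1.26 Å in the transition structure. The forecast of 1.28 Å for O9-H5 is 0.02 Å longer than the calculated value. The thermal terms come from the uncorrected potential.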